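Which bonds must be made and broken in `N#CC[C:4](CC#N)=[S+:1][O-:9].CC(=O)[C:8]#[CH:3]>>CC(=O)[C:8]1=[CH:3][C:4](CC#N)(CC#N)[S:1][O:9]1`, and what margin belongs to a further step of its class?

As drawn, from left to right, this step is a 1,3-dipolar cycloaddition of a sulfine (a thiocarbonyl oxide) to an alkyne.

Two bonds have to be made, C4-C3 and O9-C8, and no drawn link between two atoms is broken. C4-S1 drops to a single bond, and C3-C8, a triple bond on the left, is a double bond on the right. The sulfine, `N#CC[C:4](CC#N)=[S+:1][O-:9]`, has S1 doubly bonded to C4 and singly bonded to O9, with a formal positive charge on S1 and a formal negative charge on O9. C4 carries two cyanomethyl groups. The alkyne, `[CH:3]#[C:8]C(C)=O`, is terminal: C3 carries one hydrogen, and C8 carries an acetyl group. The product, `CC(=O)[C:8]1=[CH:3][C:4](CC#N)(CC#N)[S:1][O:9]1`, has a five-membered ring of C4, S1, O9, C8 and C3, and it bears no formal charges. Its C4 has four single bonds, to C3, to S1 and to the two cyanomethyl groups. Its C8 carries O9 and the acetyl group on the same ring carbon, and the hydrogen on C3 now stands on a ring alkene carbon.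

Electronic energies in the gas phase are used throughout; each reaction energy is taken between the separate, relaxed molecules of the two sides; only the level of the energy changes: the geometries are those of B3LYP-D3(BJ)/def2-SVP. From B3LYP-D3(BJ)/def2-SVP to ωB97M-V/def2-TZVP this step's reaction energy goes from -69.0 kcal/mol to -57.1 kcal/mol; that is a shift of +11.9 kcal/mol. In this class, with 679 steps counted, shifts run from +9.0 kcal/mol to +13.7 kcal/mol in eight cases of ten, with a median of +11.6 kcal/mol; among those counted, this step lies inside that span. For a further step of this class, the reaction energy at ωB97M-V/def2-TZVP is estimated as the one at B3LYP-D3(BJ)/def2-SVP plus 11.6 kcal/mol, usually to within 2.6 kcal/mol, that span's farthest reach from its median; it is the shift's spread that the margin measures: how near either level comes to the true value is another matter. On this step: -69.0 kcal/mol plus 11.6 kcal/mol gives -57.4 kcal/mol, against -57.1 kcal/mol at ωB97M-V/def2-TZVP; 0.3 kcal/mol apart, inside the margin.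

How often such an estimate holds was counted on some computed cases of the class; for further cases it may hold less often.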